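`C/[C:6](C1OCCO1)=[S+:1]\[O-:7].FC(F)(F)[C:2]#[CH:9]`

One group separates these two reactions: the substituent on C6 is 1,3-dioxolan-2-yl in one member and phenyl in the other. The 1,3-dioxolan-2-yl member is drawn as `C/[C:6](C1OCCO1)=[S+:1]\[O-:7].FC(F)(F)[C:2]#[CH:9]>>C[C@@:6]1(C2OCCO2)[S:1][O:7][CH:9]=[C:2]1C(F)(F)F`, and the phenyl member as `C/[C:6](c1ccccc1)=[S+:1]\[O-:7].FC(F)(F)[C:2]#[CH:9]>>C[C@:6]1(c2ccccc2)[S:1][O:7][CH:9]=[C:2]1C(F)(F)F`. Everything else stays in place. C6 carries a methyl group in both members, and the partner is `[CH:9]#[C:2]C(F)(F)F` in both, with the trifluoromethyl group on C2 and a hydrogen on C9.

Each reaction forms two new bonds, C6-C2 and O7-C9, and closes a ring of five atoms: C6, S1, O7, C9 and C2. On the way, C6-S1 drops to a single bond and C2-C9 drops to a double bond. The varied group therefore sits directly on a reacting atom, one end of a bond that has to form.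

How high is the barrier with each group? Does the exchange reach only the new bond on its own atom, or also the one at the other end of the ring? How evenly do the two bonds change in each member?

What follows is electronic energy at ωB97M-V/def2-TZVP on geometries from B3LYP-D3(BJ)/def2-SVP in the gas phase wherever nothing else is named, with each barrier counted from the separated molecules. From the 1,3-dioxolan-2-yl member to the phenyl member the barrier in electronic energy above the separated molecules at ωB97M-V/def2-TZVP//B3LYP-D3(BJ)/def2-SVP in the gas phase goes down by 2.6 kcal/mol, from 19.8 kcal/mol to 17.2 kcal/mol.

Now to the two transition states, bond by bond. Attention goes to C6-C2, the new bond on the atom that carries the group. C6-C2 at the transition state of the 1,3-dioxolan-2-yl member, 2.36 Å, is shorter than that bond at the transition state of the phenyl member, 2.41 Å. The other new bond is O7-C9, and the optimised structures show an O7-C9 distance of 2.01 Å at the transition state of the 1,3-dioxolan-2-yl member and an O7-C9 distance of 1.98 Å at the transition state of the phenyl member.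

Distances are one measure of progress, and bond orders are another. The bond orders are of Wiberg's kind, in the IAO basis, at B3LYP-D3(BJ)/def2-SVP. How far have the forming bonds come by that measure? The mean share of their change in bond order that the two forming bonds have made at the transition state of the 1,3-dioxolan-2-yl member, 30%, and that at the transition state of the phenyl member, 28%, are about the same.

How is that progress shared between the two bonds? O7-C9 and C6-C2 are about equally far along at the transition state of the 1,3-dioxolan-2-yl member, and the synchronicity at the transition state of the 1,3-dioxolan-2-yl member, 0.94, is larger than that at the transition state of the phenyl member, 0.86. As to the place of the saddle point on the path, the transition state is early in both members.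

Where does the step end, once the ring is closed? The reaction energy in electronic energy between the separate, relaxed molecules of the two sides at ωB97M-V/def2-TZVP//B3LYP-D3(BJ)/def2-SVP in the gas phase for the phenyl member, -54.1 kcal/mol, is higher than that for the 1,3-dioxolan-2-yl member, -60.2 kcal/mol.

One further pair of barriers remains, taken on the geometries themselves: the barrier in electronic energy above the separated molecules at B3LYP-D3(BJ)/def2-SVP in the gas phase for the phenyl member, 6.7 kcal/mol, is lower than that for the 1,3-dioxolan-2-yl member, 8.7 kcal/mol.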